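`C[Si:9](C)(C)[CH2:6][C:3](Cc1ncco1)=[O:1]`

The bond to be made is Si9-O1 and the bond to be broken is Si9-C6, with the atoms labelled as in `C[Si:9](C)(C)[CH2:6][C:3](Cc1ncco1)=[O:1]>>C[Si:9](C)(C)[O:1][C:3](Cc1ncco1)=[CH2:6]`. The step drawn here, read from left to right, is a 1,3-shift of a silyl group from carbon to oxygen. The reactant `C[Si:9](C)(C)[CH2:6][C:3](=[O:1])Cc1ncco1` is a ketone with two different carbon arms on its carbonyl carbon. C3 carries O1 by a double bond, and its two single bonds go to C6 and to an unlabelled methylene carbon. C6 is also a methylene carbon, with two hydrogens, and its remaining bond goes to Si9. Si9 is the silicon of a trimethylsilyl group: three methyl groups and C6 are its four neighbours. The other arm ends in an oxazole, a five-membered ring of three carbons, one nitrogen and one oxygen. The unlabelled methylene carbon is attached to the ring carbon that stands between the ring nitrogen and the ring oxygen. In the reactant O1 has no bond to silicon, and the chain Si9, C6, C3, O1 links the four reacting atoms. Neither the oxazole nor its methylene linker carries a label, and none of their bonds stands among those that change. In the same step C6-C3 rises to a double bond and C3-O1 drops to a single bond. The product `[CH2:6]=[C:3](Cc1ncco1)[O:1][Si:9](C)(C)C` is a silyl enol ether: new in it are the Si9-O1 bond, which makes O1 a bridge between Si9 and C3, and the double bond that leaves C6 as a methylene end with no silicon on it. The geometries come from B3LYP-D3(BJ)/def2-SVP; the barriers, electronic energies in the gas phase, count from the reactant at its lowest located minimum. +1.0 kcal/mol: by so much this step's barrier moves from B3LYP/def2-SVP, 35.2 kcal/mol, to B3LYP-D3(BJ)/def2-SVP, 36.2 kcal/mol. Its class, 118 steps computed alike, has a median of +1.0 kcal/mol for that change, with eight of ten from -0.1 kcal/mol to +1.7 kcal/mol: this step lies inside that span. What to allow for on a next step of this class computed alike: 1.1 kcal/mol around the barrier at B3LYP/def2-SVP with the class's median added, as in eight of ten or more of these steps. On this step itself 35.2 kcal/mol with the median added gives 36.2 kcal/mol, 0.0 kcal/mol from the 36.2 kcal/mol at B3LYP-D3(BJ)/def2-SVP: within that allowance; without the median added the miss is 1.0 kcal/mol; this step is one of the 118 steps counted.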